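Notes to self on the cycloaddition of `FC(F)(F)/[CH:4]=[CH:6]/[CH:3]=[CH2:7]` with `O=C1OC(=O)[CH:9]=[CH:8]1`. Start with what the drawings show. The diene chain runs C4, C6, C3, C7. C4 carries the trifluoromethyl group, and C7 is a plain methylene end. The other molecule is a five-membered cyclic anhydride. Its ring double bond is C8-C9, and each of these two carbons sits next to a carbonyl group.

The bond changes are the same whichever way the molecules meet. C7-C8 forms and C4-C9 forms. C7-C3 drops to a single bond, C6-C4 drops to a single bond, C8-C9 drops to a single bond, and C3-C6 rises to a double bond. The reacting atoms form a ring of six atoms at the transition state. The whole step, written for one of the two paths, is `FC(F)(F)/[CH:4]=[CH:6]/[CH:3]=[CH2:7].O=C1OC(=O)[CH:9]=[CH:8]1>>O=C1OC(=O)[C@@H:9]2[C@@H:4](C(F)(F)F)[CH:6]=[CH:3][CH2:7][C@H:8]12`.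

The fork lies in the stereochemistry alone, and the paths go by the names exo and endo. The exo path gives `O=C1OC(=O)[C@H:8]2[CH2:7][CH:3]=[CH:6][C@H:4](C(F)(F)F)[C@@H:9]12`. The endo path gives `O=C1OC(=O)[C@H:8]2[CH2:7][CH:3]=[CH:6][C@@H:4](C(F)(F)F)[C@@H:9]12`. The two products differ only in the configuration at C4, the carbon with the trifluoromethyl group.

What would one say from the structures alone? The forecaster reasoned that the orientation of the anhydride ring toward the diene should separate the two paths. It reasoned that in the endo arrangement the carbonyl groups would lie close to the inner diene carbons and could interact with them. The exo arrangement was expected to offer only the two hydrogens on the ring double bond to the diene. The forecaster argued that the trifluoromethyl group would stay out of the way of the anhydride in both arrangements. The forecaster judged that any repulsion between the anhydride oxygens and the diene would be too weak to reverse this. The forecaster expected that the endo path would have the lower barrier, with a small gap.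

Geometry comes next, the exo path to begin with. Its optimised saddle point has 2.21 Å for C7-C8 and 2.33 Å for C4-C9 at the exo transition state. The endo saddle point has 2.21 Å for C7-C8 and 2.28 Å for C4-C9 at the endo transition state. Setting the two side by side at the substituted end, C4-C9 at the exo transition state, 2.33 Å, is longer than that bond at the endo transition state, 2.28 Å. For how far the bonds have come I need a convention: bond orders are Wiberg bond orders in the IAO basis, at B3LYP-D3(BJ)/def2-SVP. By that measure, C7-C8 and C4-C9 are about equally far along at the endo transition state. On where the saddle points lie along the way, the transition state is early in both paths. For the rest of the geometry, the two paths are about the same in the C7-C8 distance, the share of its change in bond order that C7-C8 has made and the share of its change in bond order that C4-C9 has made, all at the transition state.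

Now the energies, and the convention for them: unless something else is named, an energy here is an electronic energy at ωB97M-V/def2-TZVP on geometries from B3LYP-D3(BJ)/def2-SVP in the gas phase, and a barrier is counted from the separated molecules. On which path comes out below the other, the blind forecast that the endo path would have the lower barrier holds: the barrier in electronic energy above the separated molecules at ωB97M-V/def2-TZVP//B3LYP-D3(BJ)/def2-SVP in the gas phase on the endo path, 15.4 kcal/mol, is lower than that on the exo path, 18.8 kcal/mol. Stated as a difference, the barrier in electronic energy above the separated molecules at ωB97M-V/def2-TZVP//B3LYP-D3(BJ)/def2-SVP in the gas phase of the exo path lies 3.4 kcal/mol above that of the endo path. The blind forecast of 1.5 kcal/mol for the gap by which the endo path would lie below the other, both barriers taken in electronic energy above the separated molecules at ωB97M-V/def2-TZVP//B3LYP-D3(BJ)/def2-SVP in the gas phase, came out 1.9 kcal/mol too small, which counts as a hit. The calculation's verdict on the fork is that the endo path is favoured over the exo path, of the paths computed.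

Worth noting for later is the product side. There, the reaction energy in electronic energy between the separate, relaxed molecules of the two sides at ωB97M-V/def2-TZVP//B3LYP-D3(BJ)/def2-SVP in the gas phase on the endo path, -43.9 kcal/mol, is higher than that on the exo path, -47.7 kcal/mol.

One more check is the barrier at the level of the geometries themselves, where the barrier in electronic energy above the separated molecules at B3LYP-D3(BJ)/def2-SVP in the gas phase on the endo path, 7.5 kcal/mol, is lower than that on the exo path, 11.1 kcal/mol.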